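The forecaster saw the drawn reaction, the bonds that change, the level, the medium and the question, and it saw no number from the calculation. The step as drawn is `O[C:8](O)=[O:2].CC(C)[CH2:5]C>>CC(C)[CH:5](C)[C:8](O)(O)[OH:2]`. Partner A is `C[CH2:5]C(C)C`, which bears C5 and H5, and partner B is `[O:2]=[C:8](O)O`, which bears O2 and C8. C5 is a carbon of the alkane that bears a methyl group, an isopropyl group and H5. C8 is the carbon of the acid, with two hydroxyl groups and a double bond to O2. In the drawn product C8 carries three hydroxyl groups and is joined to C5, and O2 has picked up H5. Two bonds form, C8-C5 and O2-H5, one breaks, C5-H5, and C8-O2 drops to a single bond. C5, H5, O2 and C8 make up a ring of four atoms at the transition state.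

Nothing about this step looked easy to the forecaster. The forecaster reasoned that the ring of four would push H5 almost sideways between C5 and O2. It thought that orbital overlap would be poor in such an arrangement. The forecaster argued that lone pairs on the two hydroxyl groups would make C8 a poor electrophile. It reasoned that this would add to the cost of the new carbon-carbon bond. It concluded that the barrier would be of the kind seen for insertions of hydrocarbon carbon-hydrogen bonds into carbonyls. The forecaster reasoned that the hydrogen transfer and the carbon-carbon bond formation would have to progress together. It expected both forming bonds to be still stretched at the saddle point. The forecaster judged that a product with three oxygens on one saturated carbon would be of no special stability. It expected the saddle point to be central.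

Now to the calculation, starting with the energy. Barriers are counted from the complex of the two partners; unless something else is named they are given in electronic energy, in the gas phase, at ωB97M-V/def2-TZVP//B3LYP-D3(BJ)/def2-SVP. Counted from the separated molecules, the calculation has an 81.4 kcal/mol barrier in electronic energy above the separated molecules at B3LYP-D3(BJ)/def2-SVP in the gas phase. For the climb from the complex, the figure to weigh is an 85.5 kcal/mol barrier in electronic energy above the complex of the two partners at ωB97M-V/def2-TZVP//B3LYP-D3(BJ)/def2-SVP in the gas phase. The blind forecast of 72.0 kcal/mol for the barrier in electronic energy above the complex of the two partners at ωB97M-V/def2-TZVP//B3LYP-D3(BJ)/def2-SVP in the gas phase was 13.5 kcal/mol too low. The whole step comes out with a 10.3 kcal/mol reaction energy in electronic energy between the minima at the two ends of the path at ωB97M-V/def2-TZVP//B3LYP-D3(BJ)/def2-SVP in the gas phase.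

What does each partner pay in distortion? The electronic distortion energy of partner B at B3LYP-D3(BJ)/def2-SVP in the gas phase, 25.7 kcal/mol, is smaller than that of partner A, 38.1 kcal/mol. Next comes an electronic interaction energy of 17.5 kcal/mol between the two distorted partners at the transition state at B3LYP-D3(BJ)/def2-SVP in the gas phase. On the orbital side, the gap from the HOMO of partner B to the LUMO of partner A at B3LYP-D3(BJ)/def2-SVP, 9.6 eV, is larger than the gap from the HOMO of partner A to the LUMO of partner B at B3LYP-D3(BJ)/def2-SVP, 9.3 eV.

Now the bonds themselves, where the bond orders are of Wiberg's kind, in the IAO basis and the charges are IAO charges, at B3LYP-D3(BJ)/def2-SVP. For the new carbon-carbon bond the path runs to a C8-C5 distance of 1.55 Å at the product end of the path and passes through a C8-C5 distance of 2.12 Å at the transition state. The forecast of 2.05 Å for C8-C5 was 0.07 Å too short, which counts as a hit. The oxygen-hydrogen bond ends up with an O2-H5 distance of 0.97 Å at the product end of the path and passes through an O2-H5 distance of 1.21 Å at the transition state. The forecast of 1.35 Å for O2-H5 was 0.14 Å too long. The bond given up starts from a C5-H5 distance of 1.10 Å at the reactant end of the path and stands at a C5-H5 distance of 1.49 Å at the transition state.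

Charge crosses between the partners as well: partner A has given up 0.12 e of charge at the transition state, and partner B has taken up 0.12 e of charge at the transition state. On the hydrogen in transit the path runs from H5 with a charge of 0.12 e at the reactant end of the path to H5 with a charge of 0.33 e at the transition state. On the oxygen that receives it the path runs from O2 with a charge of -0.47 e at the reactant end of the path to O2 with a charge of -0.60 e at the transition state.

The bond orders come next. The bond order of C8-C5 at the transition state, 0.35, and that of O2-H5, 0.37, are about the same. The bond given up has C5-H5 with a bond order of 0.28 at the transition state, and the carbon-oxygen bond of the acid stands as C8-O2 with a bond order of 1.16.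

How far have the bonds come? C8-C5 stands at 37% of its change in bond order, O2-H5 stands at 43% of its change in bond order and C5-H5 stands at 71% of its change in bond order. The three forming and breaking bonds have made 50% of their change in bond order on average, with a synchronicity of 0.80 at the transition state. The blind forecast that the transition state would be central holds: the saddle point is central.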